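Let us begin with what sits on and next to the reacting atoms, all of which you can read from the drawing: `C/[C:5](=[CH:2]/[C:9](c1ccc(C(F)(F)F)cc1)=[O:3])[O:8][CH:6]=O>>C[C:5](/[CH:2]=[C:9](/c1ccc(C(F)(F)F)cc1)[O:3][CH:6]=O)=[O:8]`. As drawn, from left to right, this step is a 1,5-shift of an acyl group between the two oxygens of an enol ester of a 1,3-dicarbonyl compound.

What do you find at C5? A methyl group, a double bond to C2, and O8. C2 carries one hydrogen and is joined to C9. And what does C9 carry? The carbonyl oxygen O3, doubly bonded, and a benzene ring with a trifluoromethyl group para to the point of attachment. O8 carries the formyl group: C6, with its hydrogen and its own doubly bonded oxygen. That oxygen bears no label and keeps its bond to C6 on both sides of the arrow. The reactant thus has an ester oxygen, O8, and a ketone oxygen, O3, with three carbons, C5, C2 and C9, between them. On the double bond between C5 and C2, O8 and C9 stand cis as drawn.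

Which bonds change? Take the formyl carbon. O8-C6 breaks. O3-C6 forms. Now look at the chain between the two oxygens. C5-O8 rises to a double bond. C2-C5 drops to a single bond. C9-C2 rises to a double bond. O3-C9 drops to a single bond.

What do you have on the right of the arrow? C5 is now a ketone carbon, bearing the methyl group and O8. C9 bears the benzene ring and O3, which now holds the formyl group, and C5 and O3 stand cis across the new double bond between C2 and C9.

Counted from the reactant at its lowest located minimum; in this class one molecule passes through the saddle point; all at B3LYP-D3(BJ)/def2-SVP in the gas phase, the geometries and harmonic frequencies too. Zero-point energy is what a molecule's vibrations keep at absolute zero; a barrier takes in its change from starting point to saddle point. In electronic energy 10.5 kcal/mol, with zero-point energy 10.2 kcal/mol: this reaction's correction comes to -0.3 kcal/mol. In the 213 reactions counted for this class the median correction is -0.5 kcal/mol, four in five from -0.9 kcal/mol to -0.3 kcal/mol. Taking 0.5 kcal/mol off the electronic barrier of each of these reactions gave the one with zero-point energy to within 0.4 kcal/mol in at least four cases in five: the margin to keep. Here: 10.5 kcal/mol less 0.5 kcal/mol leaves 10.0 kcal/mol, against 10.2 kcal/mol computed: 0.2 kcal/mol apart, inside the margin.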